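`[Cl:9][C:1][Cl:5].CC(C)(C(F)(F)F)[C:2]#[CH:7]>>CC(C)(C(F)(F)F)[C:2]1=[CH:7][C:1]1([Cl:9])[Cl:5]`

`[Cl:9][C:1][Cl:5].COC(=O)OC(C)(C)[C:2]#[CH:7]>>COC(=O)OC(C)(C)[C:2]1=[CH:7][C:1]1([Cl:9])[Cl:5]`

The pair shown is made of two reactions of a single class: each time, from left to right as drawn, an addition of a singlet carbene to an alkyne (a cyclopropene forms).

The single change between the two structures lies in one group: the trifluoromethyl member carries a trifluoromethyl group where the methoxycarbonyloxy member carries a methoxycarbonyloxy group. On the left-hand side of each reaction stand two molecules: dichlorocarbene, whose carbon C1 holds the chlorine atoms Cl9 and Cl5, and a terminal alkyne, in which C7 bears hydrogen and C2 is bonded to a quaternary carbon with two methyl groups. The changed group is the fourth substituent of that quaternary carbon. On the right-hand side stands one molecule, which contains a three-membered ring. C1 is its dichlorinated ring carbon, and C2 and C7 are its other two ring atoms. The right-hand side has two bonds that the left-hand side lacks: C1-C7 forms and C1-C2 forms. C7-C2, a triple bond on the left-hand side, is a double bond on the right-hand side. No pair of atoms bonded on the left-hand side is unbonded on the right-hand side. The changed group stands on none of C1, C2 and C7, and next to none of them: on each side it is attached to the quaternary carbon, the neighbour of C2. In the methoxycarbonyloxy member an oxygen atom of the group makes that attachment, in the trifluoromethyl member a carbon atom.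

Both reaction energies are defined alike: the difference between the separate, relaxed molecules of the two sides, with the left-hand side subtracted; the same structures, those optimised in the gas phase, are used in both media; the level B3LYP-D3(BJ)/def2-SVP and electronic energy are common to the four reaction energies; two reaction energies within 1.0 kcal/mol of each other are too close to call; otherwise the more negative one is named as the lower. In the gas phase, -74.4 kcal/mol is computed as the reaction energy of the trifluoromethyl member, -75.6 kcal/mol as that of the methoxycarbonyloxy member, so that the methoxycarbonyloxy member lies 1.2 kcal/mol lower. Taken in a conductor-like polarizable continuum model of toluene, the reaction energy is -73.8 kcal/mol in the trifluoromethyl member's case and -74.9 kcal/mol in the methoxycarbonyloxy member's: the methoxycarbonyloxy member is lower in reaction energy by 1.1 kcal/mol. The methoxycarbonyloxy member's reaction energy less the trifluoromethyl member's equals the energy of an exchange on paper, in which the methoxycarbonyloxy member's reaction runs forwards and the trifluoromethyl member's backwards. From the gas phase to the conductor-like model of toluene, +0.6 kcal/mol is the shift of the trifluoromethyl member's reaction energy and +0.7 kcal/mol that of the methoxycarbonyloxy member's; the difference reads -1.2 kcal/mol in the gas phase and -1.1 kcal/mol in the conductor-like model of toluene and so changes by 0.1 kcal/mol. Within the class (249 counted pairs from 147 reactions), one reaction energy shifts by 0.3 kcal/mol and a pair's difference by 0.2 kcal/mol (median sizes); in eight pairs out of ten the difference changes by 0.4 kcal/mol at most; 101 pairs can be ranked in the gas phase, and in the conductor-like model of toluene the ranking is unchanged in 82, reversed in none and lost, as too close, in 19; this pair is one of the pairs counted for the class. If a further pair from the class is to be judged, no correction is applied: the difference in the gas phase is taken over in the conductor-like model of toluene, and eight times out of ten that misses by 0.4 kcal/mol or less; in 82 of the 101 ranked pairs the lower member stays the same; a difference changes by 0.2 kcal/mol in the median, a reaction energy on its own shifts by 0.3 kcal/mol: more, though not twice as much; the 0.4 kcal/mol reflects how the differences scatter, not how accurate the continuum model is. This pair's own difference changes by 0.1 kcal/mol between the two settings, within the rule's 0.4 kcal/mol; and the methoxycarbonyloxy member keeps the lower reaction energy from the gas phase to the conductor-like model of toluene.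

How often such an estimate holds was counted on some computed cases of the class; for further cases it may hold less often.

B3LYP-D3(BJ)/def2-SVP puts the gas-phase reaction energies too low: on the same geometries ωB97M-V/def2-TZVP gives -68.4 kcal/mol for the trifluoromethyl member and -69.2 kcal/mol for the methoxycarbonyloxy member.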